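`c1ccc(-n2nnnc2CC[C:1](C2CCCCC2)=[O:4])cc1.[RuH2:5]<-1<-2(<-[P](C(C)C)(C(C)C)CC[NH:6]2CC[P]1(C(C)C)C(C)C)<-[C-]#[O+]`

Begin with the organic partner, a ketone. Its carbonyl carbon C1 bears O4 and a cyclohexyl group, and on its other side a chain leads to a tetrazole ring that carries a phenyl group. Where is this ketone bound? Look at the left of the drawing: it stands as a separate molecule beside the ruthenium complex, with no bond from C1 or O4 to Ru5. `c1ccc(-n2nnnc2CC[C:1](C2CCCCC2)=[O:4])cc1.[RuH2:5]<-1<-2(<-[P](C(C)C)(C(C)C)CC[NH:6]2CC[P]1(C(C)C)C(C)C)<-[C-]#[O+]>>c1ccc(-n2nnnc2CC[C@@H:1](C2CCCCC2)[O-:4])cc1.[RuH+:5]<-1<-2(<-[C-]#[O+])<-[P](C(C)C)(C(C)C)CC[NH:6]2CC[P]1(C(C)C)C(C)C`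

As drawn, the step is a hydride transfer from ruthenium to a carbonyl carbon, which gives an ion pair. What sits on the metal? The ligands of Ru5 at the start include carbon monoxide and an amine pincer with two diisopropylphosphino arms. Ru5 also carries H5 and another hydrogen, and the nitrogen of the pincer, N6, holds H6. Both geometries and energies were obtained with OrbMol v2, a neural network potential. Which atoms move? By the drawing, C1-H5 forms while Ru5-H5 breaks. On the right of the drawing, O4 carries the negative charge, Ru5 the positive charge, and C1 has become a stereocentre. H6 stays on N6 on both sides.

Now for what the drawing leaves open. Do the partners really stand apart at the outset? The two molecules lie together as one complex at the start. Does H5 leave the metal entirely? The drawing omits it, but at the end H5 is still held by Ru5 as well. And what becomes of O4 at the finish? The step ends at an ion pair, in which O4 is held by H6 on N6.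

What about the shape at the outset and at the finish? No bond lengths are given for the start and the end, as too few were checked. Your attention therefore belongs on the top. How is H5 shared there? C1-H5 is 1.58 Å at the top, while Ru5-H5 is 1.78 Å at the top. At the top the angle Ru5-H5-C1 comes to 145°. What links O4 to the amine? O4···H6 measures 2.05 Å at the top, and N6-H6 measures 1.02 Å at the top. The angle N6-H6-O4 measures 133° at the top. And the remaining frame? O4-C1 stands at 1.26 Å at the top, and Ru5-N6 is 2.20 Å at the top.

Turn now to the energies. OrbMol v2 aims to copy ωB97M-V/def2-TZVPD, and a small network taught at that level on similar steps corrected its electronic energies. Zero-point energy is missing from the electronic energies, while a hydrogen moves in this step. The scale is gas-phase electronic energy, from the starting form. What must the step pay to reach the top? You find an 11.8 kcal/mol barrier on the way up. The start is one located arrangement of the partners, in one conformer, which need not be the lowest. And from the ion pair? It faces 1.8 kcal/mol for the reverse step. One barrier of the step, forward or back, is near the error of the method. Where does the step end up? Counted from the start, the final form is 10.0 kcal/mol higher. The other steps of the cycle were not calculated.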